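Let us start with what is drawn on the board. The reactant is `Oc1cn[nH]c1`, a five-membered ring with two neighbouring nitrogens and three carbons. With labels it is `Oc1c[nH][n:5][cH:7]1`. N5 is the ring nitrogen that carries no hydrogen; its neighbour on one side is the nitrogen that does carry one, and on the other side it is C7. C7 carries H7, and its other ring neighbour is the carbon that bears the hydroxyl group. The product is `Oc1[cH+][nH][nH:5][c-:7]1`: both nitrogens now hold a hydrogen, and C7 is left with none.

Only two bonds change. C7-H7 breaks and N5-H7 forms. C7 and N5 are directly bonded, so the hydrogen hops to the adjacent atom, and C7, H7 and N5 make a ring of three atoms at the transition state. No second molecule is drawn to carry the hydrogen across.

What would one expect from that alone? The forecaster reasoned that H7 would be poorly bonded to both partners while it crosses the triangle, and it reasoned that the bond leaving C7 should be costly to give up. The forecaster judged the product to be costly as well, so it expected the transition state to come late, with the hydrogen already displaced toward N5. The forecaster pictured H7 bonding partially to both atoms throughout, so it expected the two bonds to change in lockstep. It expected a single transition state with no intermediate on the way.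

Now we walk along the path, and we need our conventions on the board. For energies, barriers are counted from the minimum at the reactant end of the path; unless something else is named they are given in electronic energy, in the gas phase, at B3LYP-D3(BJ)/def2-SVP. For bonding, the charges are IAO charges and the bond orders are of Wiberg's kind, in the IAO basis.

We stop where H7 sits between its two partners on the reactant side and look at both distances to it: 31% into the stretch of the path in which the bonds change, the electronic energy at B3LYP-D3(BJ)/def2-SVP in the gas phase stands at 73.1 kcal/mol above the minimum at the reactant end of the path; N5-H7 is 1.37 Å long (bond order 0.22), C7-H7 is 1.23 Å long (0.68).

Next we ask where the top is. The calculation gives this: the transition state lies at 55% of the stretch of the path in which the bonds change. There, at the transition state, C7-H7 and N5-H7 are about equally far along. On the position: the blind forecast that the transition state would be late does not hold: judged by how far the bond changes have come, the transition state is central.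

How high is the top? The calculation gives an 82.0 kcal/mol barrier in electronic energy above the minimum at the reactant end of the path at B3LYP-D3(BJ)/def2-SVP in the gas phase. On the same geometries it gives a 79.7 kcal/mol barrier in electronic energy above the minimum at the reactant end of the path at ωB97M-V/def2-TZVP//B3LYP-D3(BJ)/def2-SVP in the gas phase. On the height: the blind forecast of 70.0 kcal/mol for the barrier in electronic energy above the minimum at the reactant end of the path at B3LYP-D3(BJ)/def2-SVP in the gas phase came out 12.0 kcal/mol too low.

Then we go over to the product side and look again at what holds H7, close to the end of the stretch: 94% into the stretch of the path in which the bonds change, the electronic energy at B3LYP-D3(BJ)/def2-SVP in the gas phase stands at 69.7 kcal/mol above the minimum at the reactant end of the path; N5-H7 is 1.05 Å long (bond order 0.82), C7-H7 is 1.71 Å long (0.06).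

Two questions remain on the board. On the sequence of the two bonds: the blind forecast that the two bonds would change together along the path is left without a verdict here. On the shape of the path: the forecast that the path would run in one stage holds: the path runs in one stage.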